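The question is how high the barrier of the rearrangement `C[O:9][CH2:3][C:6]1(C)O[C:7]1(C)C>>C[O:9][C:7](C)(C)O[C:6](C)=[CH2:3]` lies and what its transition state looks like.

The forecaster could see the two structures, the bonds that change, the level and the medium, and it could see no number of the calculation. In the reactant a three-membered ring holds C6, C7 and an oxygen atom. C7 carries two methyl groups. C6 carries one methyl group and the methylene carbon C3, and C3 is bonded to O9, which carries the remaining methyl group. In the product C7 keeps its two methyl groups and is bonded to two oxygen atoms, O9 and the former ring oxygen. C6 keeps its methyl group and its bond to that ring oxygen, and a double bond joins it to C3. So C7-O9 forms, C7-C6 and C3-O9 break, and C6-C3 rises to a double bond. The reacting atoms C3, C6, C7 and O9 form a ring of four atoms at the transition state.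

The forecaster reasoned that a four-centre reorganisation of heavy atoms would be costly because orbital overlap in so small a cycle should be poor. It thought that the breaking bonds could not be compensated fully. The two methyl groups on C7 were expected to ease the cost by taking up positive charge as C7-C6 lengthened. The forecaster pictured the lone pair of O9 engaging C7 as the nucleophilic half of the migration. Loss of C3-O9 was expected to be eased by developing conjugation across C3, C6 and the ring oxygen. The forecaster judged that breaking a carbon-carbon bond inside a small-ring transition state would still outweigh these aids. It guessed a single figure for the barrier from this balance. Both C7-C6 and C7-O9 were expected to be stretched at the transition state. The forecaster concluded that a central transition state would result from the methyl groups on C7 balanced against an exothermic step.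

Now to the calculation, and to its terms for energy: the level is M06-2X/def2-TZVP//B3LYP-D3(BJ)/def2-SVP in the gas phase and the energies are given in electronic energy, unless something else is named; a barrier is counted from the minimum at the reactant end of the path. For the height of the saddle point, keeping the structures of the saddle point and of the minima on both sides as B3LYP-D3(BJ)/def2-SVP gave them, the barrier in electronic energy above the minimum at the reactant end of the path in the gas phase is 71.5 kcal/mol at B3LYP-D3(BJ)/def2-SVP, 79.1 kcal/mol at ωB97M-V/def2-TZVP and 83.2 kcal/mol at M06-2X/def2-TZVP. The blind forecast of 52.0 kcal/mol for the barrier in electronic energy above the minimum at the reactant end of the path at M06-2X/def2-TZVP//B3LYP-D3(BJ)/def2-SVP in the gas phase lies 31.2 kcal/mol under the calculated value.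

The geometry of the saddle point comes next, bond by bond. The three-membered ring starts with a C7-C6 distance of 1.49 Å at the reactant end of the path, and the optimised saddle point has a C7-C6 distance of 2.20 Å at the transition state. The forecast of 2.10 Å for C7-C6 is 0.10 Å shorter than the calculated value and counts as a hit. The finished new bond in the product stands at a C7-O9 distance of 1.41 Å at the product end of the path, and the saddle point holds a C7-O9 distance of 2.23 Å at the transition state. The forecast of 2.05 Å for C7-O9 is 0.18 Å shorter than the calculated value. On the side chain, the calculation has a C3-O9 distance of 1.41 Å at the reactant end of the path and a C3-O9 distance of 1.71 Å at the transition state.

The look of the transition state needs a measure beyond distances, and here the charges are IAO charges and the bond orders are of Wiberg's kind, in the IAO basis, at B3LYP-D3(BJ)/def2-SVP. The saddle point has a bond order of 0.27 for C7-O9 at the transition state, a bond order of 0.19 for C7-C6 and a bond order of 0.57 for C3-O9. The emerging double bond stands at a bond order of 1.37 for C6-C3. Atom by atom, the computed charges run as follows for the two carbons of the breaking bond: C7 carries 0.22 e on C7 at the reactant end of the path and 0.39 e on C7 at the transition state, and C6 carries 0.18 e on C6 at the reactant end of the path and -0.04 e on C6 at the transition state. For the two ends of the side-chain bond, C3 carries -0.05 e on C3 at the reactant end of the path and -0.12 e on C3 at the transition state, and O9 carries -0.38 e on O9 at the reactant end of the path and -0.45 e on O9 at the transition state.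

Progress along each bond can now be stated. C7-O9 has covered 28% of the way to its product bond order, and C7-C6 has covered 81% of the way to its product bond order. C3-O9 has covered 42% of the way to its product bond order, and the three forming and breaking bonds have made 50% of their change in bond order on average. As for the sequence, along the path C7-C6 changes before C3-O9, and along the path C7-O9 lags behind C7-C6. The path has a single stage, with a synchronicity of 0.70 at the transition state. On the overall position of the saddle point, the blind forecast that the transition state would be central holds: this is a central transition state.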